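Start with the one thing that needs no trust, the drawing: `COC(OC)[C@H:5]1[CH:1]=[N:3][CH2:8]1>>COC(OC)/[CH:5]=[CH:1]\[N:3]=[CH2:8]`. The reactant is a four-membered ring with one double bond in it. C5 carries a dimethoxymethyl group and one hydrogen. C1 carries one hydrogen and is double-bonded to N3. C8 is a methylene, bonded to N3 and C5. The dimethoxymethyl group therefore stands directly on one end of the bond that is to go, and N3 carries no group at all. Reading across the arrow, C5-C8 breaks. C5-C1 rises to a double bond. N3-C8 rises to a double bond. C1-N3 drops to a single bond. The right-hand side is an open chain, with the methylene now at its end and the two methoxy groups still on their carbon.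

The step drawn here, read from left to right, is a four-electron ring opening of a 1-azetine.

The drawing stops there, and a careful reader has questions left. How high is the saddle point between ring and chain? From which point is that height counted? How much of the figure depends on the level used for the energy? And where does the step end, relative to where it began?

Each answer needs a stated convention. Here, energies are given in electronic energy at ωB97M-V/def2-TZVP//B3LYP-D3(BJ)/def2-SVP in the gas phase, unless something else is named, and a barrier is counted from the reactant at its lowest located minimum. For the height itself, the calculation arrives at a barrier of 39.9 kcal/mol in electronic energy above the reactant at its lowest located minimum at ωB97M-V/def2-TZVP//B3LYP-D3(BJ)/def2-SVP in the gas phase.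

What about the starting point of that count? The path has a minimum of its own at the reactant end, and that is a second place to begin. The count from there comes to a barrier of 39.9 kcal/mol in electronic energy above the minimum at the reactant end of the path at ωB97M-V/def2-TZVP//B3LYP-D3(BJ)/def2-SVP in the gas phase.

Next, what does the figure owe to the level of theory? With the saddle point and the minima on both sides kept as optimised at B3LYP-D3(BJ)/def2-SVP, the barrier in electronic energy above the reactant at its lowest located minimum in the gas phase comes to 37.0 kcal/mol at B3LYP-D3(BJ)/def2-SVP, 40.7 kcal/mol at M06-2X/6-31G(d), 42.6 kcal/mol at ωB97X-D/def2-SVP and 39.9 kcal/mol at ωB97M-V/def2-TZVP.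

How far does each level stand from the one that supplied the geometries? Set against B3LYP-D3(BJ)/def2-SVP, M06-2X/6-31G(d)//B3LYP-D3(BJ)/def2-SVP raises the barrier, counted from the reactant at its lowest located minimum, by 3.7 kcal/mol, both in electronic energy in the gas phase. The next comparison takes the remaining level of the same basis size. Set against B3LYP-D3(BJ)/def2-SVP, ωB97X-D/def2-SVP//B3LYP-D3(BJ)/def2-SVP raises the barrier, counted from the reactant at its lowest located minimum, by 5.6 kcal/mol, both in electronic energy in the gas phase.

One question remains, the end of the step. The step carries a reaction energy of -0.1 kcal/mol in electronic energy between the minima at the two ends of the path at ωB97M-V/def2-TZVP//B3LYP-D3(BJ)/def2-SVP in the gas phase. The path also shows a reaction energy of -4.6 kcal/mol in electronic energy between the minima at the two ends of the path at B3LYP-D3(BJ)/def2-SVP in the gas phase.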